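`CO[C@:4]1(C(C)(C)C)[CH:9]=[CH:8][C:1]1=O`

Start at C4, where the drawing carries the most information: this ring carbon holds a methoxy group through its oxygen and a tert-butyl group through that group's central carbon, and its two remaining bonds run to C1 and C9. Those four different neighbours make C4 a stereocentre, and the reactant is drawn as one enantiomer. On one side of C4 stands C1, the carbonyl carbon, which bears its oxygen and no other substituent. On the other side stands C9, which has one hydrogen and is double-bonded to C8. C8 also has one hydrogen and is bonded to C1. The reactant, `CO[C@]1(C(C)(C)C)C=CC1=O`, is therefore a ketone built on a four-membered carbon ring.

The step is written in full as `CO[C@:4]1(C(C)(C)C)[CH:9]=[CH:8][C:1]1=O>>CO/[C:4](C(C)(C)C)=[CH:9]/[CH:8]=[C:1]=O`. The bookkeeping is short for anyone used to pushing arrows: one ring bond breaks and the other three ring bonds stay in place with changed orders. C1-C4 breaks, so the ring is lost. In the same step, C1-C8 rises to a double bond, C4-C9 rises to a double bond and C8-C9 drops to a single bond.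

The product, `CO/[C:4](=[CH:9]/[CH:8]=[C:1]=O)C(C)(C)C`, is an open chain that runs from C4 through C9 and C8 to C1 and ends at the oxygen. C1 now has just two neighbours, C8 and the oxygen, and is double-bonded to each. The methoxy and tert-butyl groups both stay on C4, which now has three neighbours and is no longer a stereocentre. As drawn, the methoxy group and C8 lie on opposite sides of the double bond between C4 and C9, and the tert-butyl group lies on the same side as C8. The two hydrogens stay on C8 and C9.

For this reaction's class there is a card, counted over 42 reactions that we computed ourselves; as drawn, each is an electrocyclic ring opening of a cyclobutenone to a vinylketene, and each has a path that joins its two ends; all of them are computed here along the path that forms the new stereogenic double bond in the (E) form, and have an alkyl group as their varied group. A barrier counts from the minimum at the reactant end of the path; all energies are electronic, at ωB97M-V/def2-TZVP//B3LYP-D3(BJ)/def2-SVP in the gas phase. The card's barriers have a median of 29.1 kcal/mol; eight of ten lie between 25.0 kcal/mol and 33.3 kcal/mol. The card's test on itself: each member is left out in turn and given the median of the others; the mean absolute error is 2.5 kcal/mol, and 48% of the estimates lie within two kcal/mol. The card's estimate for this reaction, made without it, comes to 29.1 kcal/mol. Computed for this reaction itself, the barrier is 29.5 kcal/mol. That lies inside the span of the card's middle eight tenths. The estimate missed by 0.4 kcal/mol, too low; that is smaller than the card's mean error of 2.5 kcal/mol. At the saddle point, C1-C4 measures 2.09 Å to 2.19 Å in eight of ten of the card's reactions, 2.11 Å by the card's estimate and 2.14 Å in the calculation. Judged by how far the bond changes have come, the transition state is late.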